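`Fc1c(F)c(F)c([C:7]#[N+:1][N-:3][C:4]2=[C:9]([CH3:5])CCC2)c(F)c1F`

H5-C7 has to form and H5-C5 has to break in `Fc1c(F)c(F)c([C:7]#[N+:1][N-:3][C:4]2=[C:9]([CH3:5])CCC2)c(F)c1F>>Fc1c(F)c(F)c(/[CH:7]=[N:1]/[N:3]=[C:4]2/CCC[C:9]2=[CH2:5])c(F)c1F`.

The step drawn here, read from left to right, is a [1,6] shift of hydrogen from a methyl group, cis to the dipole on the far carbon of the vinyl group, to the nitrile carbon of an N-vinyl nitrile imine, giving an azine.

This shift is one of two rival steps of this nitrile imine, and this calculation does not show it to beat the other, ring closure to a 4H-pyrazole.

What is the molecule on the left? It is a neutral nitrile imine with two formal charges: plus on N1 and minus on N3. N1-C7 is drawn as a triple bond. N3 is attached to C4, a carbon of a five-membered ring. C4-C9 is the ring's double bond, and this is the vinyl group of the class name.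

Where does the hydrogen start? H5 is one of the three hydrogens of the methyl group C5, which stands on C9.

Where does it arrive? C7 bears no hydrogen on the reactant side. Its one other substituent is a benzene ring carrying five fluorine atoms, and that ring stands on C7 on both sides of the arrow.

What is the molecule on the right? It is an azine with no formal charges. C7 now bears the former H5, and N1-C7 is drawn as a double bond. C4-N3 rises to a double bond, which gives the second carbon-nitrogen double bond of the azine. C4-C9 drops to a single bond. C5-C9 rises to a double bond, and C5 is now a methylene end outside the ring.

Everything here is at B3LYP-D3(BJ)/def2-SVP in the gas phase, the geometries and harmonic frequencies too; the two reaction energies told here are taken between the reactant and the product, each at its lowest located minimum, as the product side's energy less the reactant side's; in this class one molecule becomes another.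

This step's reaction energy: -19.7 kcal/mol in electronic energy, -19.3 kcal/mol with zero-point energy; the correction is +0.4 kcal/mol.

Zero-point energy is what vibrations hold even at absolute zero, and the correction is its change from the reactant side to the product side; no molecule is gained or lost here, so the correction reflects stiffer or softer vibrations, not more or fewer of them.

Over all 17,607 computed steps in which one molecule becomes another, whatever their class, none larger than 26 non-hydrogen atoms, the median of the corrections is 0.0 kcal/mol and four in five fall between -0.9 kcal/mol and +1.9 kcal/mol; where no class is known, the rule by the count of molecules adds nothing to the electronic reaction energy; keep a margin of 1.9 kcal/mol.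

Counting this class alone, 99 steps give a median correction of +0.7 kcal/mol, four in five between +0.3 kcal/mol and +1.0 kcal/mol; this step lies inside that range.

For a further step of the class: add 0.7 kcal/mol to its electronic reaction energy to obtain the one with zero-point energy; margin 0.4 kcal/mol, and at least four in five of the counted corrections lie that near the median; it is the correction's spread that the margin measures: how accurate the reaction energy is at this level is another matter; this class's margin exceeds half of its median correction (0.4 kcal/mol against 0.7 kcal/mol): four in five counted steps are corrected the same way, by anything from +0.3 kcal/mol to +1.0 kcal/mol, so the class's rule gives the sign rather than the amount.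

This step by the count of molecules: -19.7 kcal/mol unchanged, against -19.3 kcal/mol from the calculation, a gap of 0.4 kcal/mol, inside the count's margin of 1.9 kcal/mol.

The class's rule yields -19.7 kcal/mol plus 0.7 kcal/mol, that is -19.0 kcal/mol, and leaves 0.3 kcal/mol to the computed -19.3 kcal/mol: inside the class's margin of 0.4 kcal/mol; here the class's rule comes nearer.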